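In `[H]/N=[C:8](\[CH:2]=[CH2:7])[CH:4](ON)[CH3:5]` the imine carbon C8 carries two carbon groups. One is the vinyl group C2 and C7, with C7 as its open methylene end. The other is C4, which bears an aminooxy group and the methyl carbon C5, and H5 is one of the hydrogens on C5.

What has to happen to reach `N=[C:8]=[CH:2][CH3:7]` and `NO[CH:4]=[CH2:5]`? H5 leaves C5, so C5-H5 breaks, and C7-H5 forms as a new bond. The link between the two parts of the molecule, C8-C4, breaks. C4-C5 rises to a double bond, C2-C8 rises to a double bond, and C2-C7 drops to a single bond.

How are these atoms arranged where the changes take place? At the saddle point the reacting atoms H5, C5, C4, C8, C2 and C7 form a ring of six atoms. The molecule comes apart into two fragments in this single step.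

At which level were the structures found? The saddle point and the minima on both sides of it were optimised at B3LYP-D3(BJ)/def2-SVP in the gas phase, and every other level is a single point on those structures. A convention is needed before any energy is named: what follows is electronic energy at B3LYP-D3(BJ)/def2-SVP in the gas phase wherever nothing else is named, with each barrier counted from the minimum at the reactant end of the path.

How high is the barrier at the level of the geometries? The optimised structures yield a 64.3 kcal/mol barrier in electronic energy above the minimum at the reactant end of the path at B3LYP-D3(BJ)/def2-SVP in the gas phase.

What do the other levels give for the same structures? Leaving the dispersion term out, the calculation finds a 65.0 kcal/mol barrier in electronic energy above the minimum at the reactant end of the path at B3LYP/def2-SVP//B3LYP-D3(BJ)/def2-SVP in the gas phase. Next comes a 68.9 kcal/mol barrier in electronic energy above the minimum at the reactant end of the path at M06-2X/def2-TZVP//B3LYP-D3(BJ)/def2-SVP in the gas phase. The fourth value is a 70.9 kcal/mol barrier in electronic energy above the minimum at the reactant end of the path at ωB97M-V/def2-TZVP//B3LYP-D3(BJ)/def2-SVP in the gas phase.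

Where do the products lie against the reactant? The level of the geometries has a reaction energy in electronic energy between the minima at the two ends of the path at B3LYP-D3(BJ)/def2-SVP in the gas phase that comes to 26.3 kcal/mol. The single points bring a reaction energy in electronic energy between the minima at the two ends of the path at B3LYP/def2-SVP//B3LYP-D3(BJ)/def2-SVP in the gas phase that comes to 24.7 kcal/mol. Then there is a reaction energy in electronic energy between the minima at the two ends of the path at M06-2X/def2-TZVP//B3LYP-D3(BJ)/def2-SVP in the gas phase that comes to 25.7 kcal/mol. The remaining level supplies a reaction energy in electronic energy between the minima at the two ends of the path at ωB97M-V/def2-TZVP//B3LYP-D3(BJ)/def2-SVP in the gas phase that comes to 26.9 kcal/mol.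

How do the barriers stand against the geometry's own level? As for dispersion, at B3LYP-D3(BJ)/def2-SVP, in electronic energy, the D3(BJ) dispersion term moves the barrier, counted from the minimum at the reactant end of the path, by 0.8 kcal/mol, which counts as about the same. For the next level, going from B3LYP-D3(BJ)/def2-SVP to M06-2X/def2-TZVP//B3LYP-D3(BJ)/def2-SVP, in electronic energy in the gas phase, raises the barrier, counted from the minimum at the reactant end of the path, by 4.6 kcal/mol. Finally, going from B3LYP-D3(BJ)/def2-SVP to ωB97M-V/def2-TZVP//B3LYP-D3(BJ)/def2-SVP, in electronic energy in the gas phase, raises the barrier, counted from the minimum at the reactant end of the path, by 6.6 kcal/mol.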